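Student: How does this propargylic methyl ether come apart, and how high is the climb?

Start with the molecule as drawn, `C[C@@H:1]([C:4]#[CH:6])[O:2][CH3:7]`. C1 carries a methyl group, the ether oxygen O2 and the alkyne carbon C4. C4 is triply bonded to C6, which is the terminal carbon and holds one hydrogen. On the other side of O2 sits the methyl carbon C7, and H7 is one of its hydrogens. The products are `[CH2:7]=[O:2]` and `[CH2:6]=[C:4]=[CH:1]C`. Three bonds must therefore change as drawn. C6-H7 forms. C7-H7 breaks. O2-C1 breaks. Around them, C7-O2 rises to a double bond, C1-C4 rises to a double bond, and C4-C6 drops to a double bond. Count the atoms H7, C7, O2, C1, C4 and C6, and you have a ring of six reacting atoms at the transition state.

What would one expect from the structures alone? The forecaster reasoned that all the changes belong to one cyclic shift of electrons, so it expected a single passage over one transition state. The forecaster thought that the neutral substituents would give no reason for an intermediate. The forecaster judged the alkyne to be a poor taker of hydrogen, so the barrier should be high. On the hydrogen, the forecaster argued that H7 would have to be pulled away from C7 while C6 would still be distant, so it expected the break to run ahead of the new bond. The forecaster held that the reaction would cost energy and should shift the transition state toward the products, but it thought the ring would hold that shift back, and its guess was central.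

Now walk the path. Two conventions come before the numbers. For the energies, the level is B3LYP-D3(BJ)/def2-SVP in the gas phase and the energies are given in electronic energy, unless something else is named; a barrier is counted from the minimum at the reactant end of the path. For the bonds, the charges are IAO charges and the bond orders are of Wiberg's kind, in the IAO basis.

Look at where H7 stands between its two carbons, and at the link from O2 to C1, near the start of the stretch: 4% into the stretch of the path in which the bonds change, the electronic energy at B3LYP-D3(BJ)/def2-SVP in the gas phase stands at 20.0 kcal/mol above the minimum at the reactant end of the path; C6-H7 is 1.88 Å long (bond order 0.05), C7-H7 is 1.10 Å long (0.90), O2-C1 is 1.50 Å long (0.88).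

Where is the top? By the calculation, the transition state lies at 46% of the stretch of the path in which the bonds change. The climb comes out as a barrier of 41.6 kcal/mol in electronic energy above the minimum at the reactant end of the path at B3LYP-D3(BJ)/def2-SVP in the gas phase. Beside it, the calculation gives a barrier of 49.4 kcal/mol in electronic energy above the minimum at the reactant end of the path at ωB97M-V/def2-TZVP//B3LYP-D3(BJ)/def2-SVP in the gas phase. On the height, the blind forecast of 45.0 kcal/mol for the barrier in electronic energy above the minimum at the reactant end of the path at B3LYP-D3(BJ)/def2-SVP in the gas phase came out 3.4 kcal/mol too high. On the place of the top, the blind forecast that the transition state would be central holds: judged by how far the bond changes have come, the transition state is central.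

Beyond the top, look again at the same three distances, now on the product side: 76% into the stretch of the path in which the bonds change, the electronic energy at B3LYP-D3(BJ)/def2-SVP in the gas phase stands at 27.9 kcal/mol above the minimum at the reactant end of the path; C6-H7 is 1.13 Å long (bond order 0.82), C7-H7 is 1.78 Å long (0.10), O2-C1 is 2.07 Å long (0.14).

Do the bonds go one by one? For the ether link and the new bond to hydrogen, the calculation finds that along the path O2-C1 and C6-H7 change together. On the two bonds of H7, the blind forecast that C7-H7 would change before C6-H7 along the path stays open: the calculation does not settle it. On the shape of the whole path, the forecast that the path would run in one stage holds: along the path the bonds change in one stage.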